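The forecaster could see the drawn structures, the bonds that change, and the level and medium asked about; it saw no energy, no geometry and no bond order. The reactant `C=C(N=C(C)C)C(=O)O` carries an imine nitrogen and a carboxyl group on one alkene carbon, and it falls apart into `C=C=NC(=C)C` and `O=CO`. With labels the step reads `C=[C:1]([N:2]=[C:5](C)[CH3:4])[C:9](=O)O>>C=[C:1]=[N:2][C:5](C)=[CH2:4].O=[CH:9]O`. The hydrogen H4 sits on the methyl carbon C4 next to the imine carbon C5. C5 is joined to N2, N2 to C1, and C1 bears the carboxyl carbon C9. In the step C4-H4 breaks, C9-C1 breaks, and C9-H4 forms. As drawn, C4-C5 rises to a double bond, C5-N2 drops to a single bond, and C1-N2 rises to a double bond. The reacting atoms H4, C4, C5, N2, C1 and C9 close a ring of six atoms at the transition state.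

From these structures the forecaster pictured a concerted fragmentation through that ring. The forecaster reasoned that the barrier should be costly because the two bonds to be broken were thought to be strong ones. It reasoned further that the carboxyl group would help hardly at all, since the hydrogen would be delivered to carbon and not to oxygen. The nitrogen in the ring and the conjugation of the emerging diene were expected to take something off the barrier. The forecaster thought that the hydrogen would be stretched away from C4 and would already be close to C9. It guessed that the two distances to the hydrogen would be almost equal. For the place of the saddle point along the path the forecaster expected a central transition state.

The geometry comes before the energy. In the reactant minimum the optimised structure has C4-H4 at 1.10 Å at the reactant end of the path and C9-C1 at 1.51 Å. The migrating hydrogen then lies between its two carbons, and the saddle point shows C9-H4 at 1.30 Å at the transition state. On this forming bond, the forecast of 1.40 Å for C9-H4 is 0.10 Å longer than the calculated value and counts as a hit. The bond that gives the hydrogen up appears as C4-H4 at 1.48 Å. The forecast of 1.38 Å for C4-H4 is 0.10 Å shorter than the calculated value and counts as a hit. The carbon-carbon bond to the carboxyl group is found as C9-C1 at 2.09 Å. The motion across the saddle point belongs to a single imaginary frequency of 1160i cm-1; of the stretching of the three forming and breaking bonds in the imaginary mode, C4-H4 makes up 49%, and of the stretching of the three forming and breaking bonds in the imaginary mode, C9-H4 makes up 47%.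

The height of the saddle point is the next question, and a convention is needed for it: what follows is electronic energy at M06-2X/def2-TZVP on geometries from B3LYP-D3(BJ)/def2-SVP in the gas phase wherever nothing else is named, with each barrier counted from the minimum at the reactant end of the path. The climb from the reactant comes out as a 75.5 kcal/mol barrier in electronic energy above the minimum at the reactant end of the path at M06-2X/def2-TZVP//B3LYP-D3(BJ)/def2-SVP in the gas phase. As to that height, the blind forecast of 51.0 kcal/mol for the barrier in electronic energy above the minimum at the reactant end of the path at M06-2X/def2-TZVP//B3LYP-D3(BJ)/def2-SVP in the gas phase lies 24.5 kcal/mol under the calculated value. The fragments lie at a reaction energy in electronic energy between the minima at the two ends of the path at M06-2X/def2-TZVP//B3LYP-D3(BJ)/def2-SVP in the gas phase that comes to 28.6 kcal/mol.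

What remains is how far the bonds have come at the top of the path. For this, by bond order is meant the Wiberg bond order in the IAO basis, by charge the IAO charge, at B3LYP-D3(BJ)/def2-SVP. In these terms C9-H4 has made 58% of its change in bond order at the transition state, C4-H4 has made 62% of its change in bond order, and C9-C1 has made 65% of its change in bond order. On average the three forming and breaking bonds stand at 62% of their change in bond order, and the six changing bonds show a synchronicity of 0.97 at the transition state. Regarding the place of the saddle point on the path, the blind forecast that the transition state would be central does not hold: the saddle point is late.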